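At the reactant end of the path the molecule is still an open chain, and no bond has started to change. The step as drawn is `CC[C+]([CH:3]=[CH2:5])/[CH:6]=[CH:2]/F>>CCC1=[CH:6][C@@H:2](F)[CH2:5][CH+:3]1`. As drawn, from left to right, this step is a 4 pi electrocyclic ring closure of a pentadienyl cation.

Start with the left-hand structure, the way you read any drawing before planning a reaction. The positive charge is drawn on the central carbon of a chain of five carbons. That central carbon carries no hydrogen. It bears three groups: an ethyl group and two alkenyl arms. One arm is a plain vinyl group, running through C3 to C5. C3 has one hydrogen, and C5 is a bare methylene end with two hydrogens. The other arm runs through C6 to C2. C6 has one hydrogen, and C2 carries one hydrogen and the fluorine.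

Now look at what has to happen to get to the right-hand structure. The two ends of the chain, C5 and C2, become joined. C5-C2 forms, and it is the one new bond of the step. Nothing in the chain comes apart. The two double bonds of the open cation are both gone from where they were drawn: C5-C3 drops to a single bond, and C6-C2 drops to a single bond.

The product is a cyclopentenyl-type ring of five carbons, and it is still a cation. Walking round the drawing, C2 has become a stereocentre with the fluorine and one hydrogen on it. C5 is now a ring methylene between C2 and C3. The carbon that bore the charge on the left keeps its ethyl group and is now doubly bonded to C6. The positive charge is drawn on C3, right next to that ethyl-bearing carbon.

As for what stands at the reacting carbons, the fluorine on C2 is the one substituent on any of the four, C2, C3, C5 and C6. The ethyl group stands one position in, on the carbon that links C3 and C6.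

How far a bond has come means the share that it has made of its change in Wiberg bond order between the path's two ends; energies are electronic, at B3LYP-D3(BJ)/def2-SVP, in the gas phase, counted from the minimum at the reactant end of the path. 11.0 kcal/mol up to the saddle point, -3.4 kcal/mol from end to end of the path. At the saddle point C5-C2 measures 2.10 Å (bond order 0.41). There the forming bond has come 40% of its way; in its class, 180 steps computed alike, the median is 29% and eight of ten lie between 21% and 43%: this step lies inside that span. Up to a reaction energy of -21.1 kcal/mol, their median, these steps make up the more downhill half, with saddle points at a median of 25%; the other half at 38%: in this class the bonds have come less far at the saddle points of the more downhill steps; this step is of the less downhill half. Three classes, computed alike and ordered by their median reaction energies, each with that median and, behind it, the median of how far the bonds have come at its saddle points: 214 steps of the kind a retro-Diels-Alder loss of dinitrogen from the bicyclic adduct of an azine and an alkene: -35.3 kcal/mol, 39%; this step's own class, 180 steps: -21.1 kcal/mol, 29%; 47 steps of the kind a [3,3]-sigmatropic shift of an allylic azide (Winstein rearrangement): +3.7 kcal/mol, 53%. Eight of ten or more of the steps of this step's class keep within 14 points of its median; allow for as much on a next step of the class; less far the more downhill that next step is.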